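`C[N+:7](=[CH2:9])[CH2-:4].CC(C)(C)C[C:1]#[CH:5]`

Two bonds to make in this step, C9-C5 and C4-C1: `C[N+:7](=[CH2:9])[CH2-:4].CC(C)(C)C[C:1]#[CH:5]>>CC(C)(C)C[C:1]1=[CH:5][CH2:9][N:7](C)[CH2:4]1`. As drawn, from left to right, this step is a 1,3-dipolar cycloaddition of an azomethine ylide to an alkyne.

Reading the structures for my notes. In `C[N+:7](=[CH2:9])[CH2-:4]` the two reacting carbons on N7 are C9 and C4. C9 is double-bonded to N7, which also carries a methyl group and the positive formal charge, and C4 carries the negative formal charge. In `CC(C)(C)C[C:1]#[CH:5]` the triple bond C5-C1 sits at the end of the chain: C5 has its hydrogen, and C1 has a methylene leading on to a tert-butyl group. So C9 ends up bonded to C5, and C4 ends up bonded to C1.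

The product `CC(C)(C)C[C:1]1=[CH:5][CH2:9][N:7](C)[CH2:4]1` has a ring of five atoms. Going round it: C1, C5, C9, N7, C4, and back to C1. As drawn, N7 and C4 carry no charge there. No bond breaks outright in the drawing. C9-N7 drops to a single bond, and C5-C1 goes from triple to double, staying in the ring as its double bond. C1 keeps its side chain, C5 its hydrogen and N7 its methyl group.

Conventions for these notes. The bond orders are of Wiberg's kind, in the IAO basis. The setting, unless another is named: electronic energy, B3LYP-D3(BJ)/def2-SVP, the gas phase, with a barrier measured from the complex of the two partners.

Now along the path, watching the pairs C9 and C5, C4 and C1: at 2% of the stretch of the path in which the bonds change, the electronic energy at B3LYP-D3(BJ)/def2-SVP in the gas phase is 1.7 kcal/mol above the complex of the two partners, with C9-C5 at 2.80 Å (bond order 0.07), C4-C1 at 2.81 Å (0.07).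

Do the two new bonds change together or one after the other? Along the path C9-C5 and C4-C1 change together. Where along the stretch does each new bond reach the midpoint of its change? C9-C5 has made half of its change by 51% of the stretch of the path in which the bonds change, and C4-C1 has made half of its change by 52% of that stretch.

How high is the barrier? The climb comes out as a barrier of 3.2 kcal/mol in electronic energy above the complex of the two partners at B3LYP-D3(BJ)/def2-SVP in the gas phase, with a barrier of 4.4 kcal/mol in electronic energy above the complex of the two partners at ωB97M-V/def2-TZVP//B3LYP-D3(BJ)/def2-SVP in the gas phase beside it.

Where does the transition state lie? The transition state comes at 27% of the stretch of the path in which the bonds change. How far have the bond changes come at that point? Judged by how far the bond changes have come at the transition state, 18% on average (under 40% early, over 60% late), the transition state is early; the per cent of the stretch says where it lies on the way, which is another measure. Which of C9-C5 and C4-C1 has come further there? C9-C5 and C4-C1 are about equally far along at the transition state.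

Back to the same two pairs of atoms, C9 and C5, C4 and C1: at 27% of the stretch of the path in which the bonds change, the electronic energy at B3LYP-D3(BJ)/def2-SVP in the gas phase is 3.2 kcal/mol above the complex of the two partners, with C9-C5 at 2.51 Å (bond order 0.21), C4-C1 at 2.52 Å (0.19).

At 27% of that stretch the path is not yet at its end: the energy there lies 80.4 kcal/mol above the minimum at the product end of the path. The calculation gives a reaction energy of -77.2 kcal/mol in electronic energy between the minima at the two ends of the path at B3LYP-D3(BJ)/def2-SVP in the gas phase.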